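`[CH:5]#[N+:8][CH2-:3].C1C[CH:6]=[CH:2]O1>>C1C[C@@H:6]2[CH2:3][N:8]=[CH:5][C@@H:2]2O1`

`CC[C:5]#[N+:8][CH2-:3].C1C[CH:6]=[CH:2]O1>>CC[C:5]1=[N:8][CH2:3][C@H:6]2CCO[C@@H:2]12`

The two reactions drawn here belong to one class: read from left to right, each is a 1,3-dipolar cycloaddition of a nitrile ylide to an alkene.

The single change between the two drawings: C5 bears a hydrogen in the hydrogen member and an ethyl group in the ethyl member. Everything else is shared. Each nitrile ylide is a three-atom chain: C5 triple-bonded to N8, N8 with the formal positive charge, and C3 a methylene end with the formal negative charge. The alkene partner in both is a five-membered ring of four carbons and one oxygen, with a C2-C6 double bond and C2 bonded directly to the ring oxygen. Two bonds form: C5-C2 and C3-C6. Nothing breaks. The C2-C6 bond drops to a single bond, and the carbon-nitrogen triple bond of the ylide ends up as a double bond, with the formal charges gone. Note for later: the varied group stands right on C5, an atom that gains a new bond, and the ethyl group's own carbons take part in no bond change. Each product is bicyclic: the new five-membered ring runs C5, N8, C3, C6, C2 and shares the C2-C6 bond with the oxygen ring. C2 and C6 are the two stereocentres at that fusion.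

For either member a barrier is the height above the separated molecules; at 1.0 kcal/mol or less a gap counts as too close to call; the barriers are given in electronic energy, in the gas phase; the geometries come from B3LYP-D3(BJ)/def2-SVP for both levels.

The hydrogen member comes to a barrier of 6.8 kcal/mol at B3LYP-D3(BJ)/def2-SVP, the ethyl member to one of 5.2 kcal/mol, a gap of 1.6 kcal/mol with the ethyl member as the lower.

At ωB97M-V/def2-TZVP one finds a barrier of 9.8 kcal/mol for the hydrogen member and of 8.3 kcal/mol for the ethyl member: the two lie 1.5 kcal/mol apart, and the ethyl member has the lower barrier.

With the change of level the hydrogen member's barrier moves by +3.0 kcal/mol and the ethyl member's by +3.1 kcal/mol; the gap between the two, counted as the ethyl member's barrier less the hydrogen member's, changes from -1.6 kcal/mol to -1.5 kcal/mol, by 0.1 kcal/mol.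

Over 128 counted pairs, made of 130 reactions of this class, the sizes of the moves have these medians: 2.9 kcal/mol for a barrier, 0.2 kcal/mol for a gap; for eight of ten gaps the move is 0.6 kcal/mol or less; 94 of the pairs have a gap that is called at B3LYP-D3(BJ)/def2-SVP: at ωB97M-V/def2-TZVP the order is kept in 93 of these, turned round in none and too close to call in 1; this pair is among those counted.

Where a further pair of the class comes in, the gap at ωB97M-V/def2-TZVP is estimated as the gap at B3LYP-D3(BJ)/def2-SVP, plus or minus 0.6 kcal/mol in eight cases of ten; a barrier by itself moves by 2.9 kcal/mol in the median, at least twice as far as a gap (0.2 kcal/mol); these numbers leave aside how near either level comes to the truth.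

This pair's gap moves by 0.1 kcal/mol, within the allowance of 0.6 kcal/mol; the pair's order holds: the ethyl member has the lower barrier at B3LYP-D3(BJ)/def2-SVP and at ωB97M-V/def2-TZVP.

How often such an estimate holds was counted on some computed cases of the class; for further cases it may hold less often.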